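The reaction as drawn is `C[C:3]1=[CH:1][CH:9]=[CH:5]CC1.O=C[C:2]#[C:6]c1ccccc1>>C[C@@:3]12CC[C@@H:5]([CH:9]=[CH:1]1)[C:6](c1ccccc1)=[C:2]2C=O`. The first partner is a ring of six carbons with double bonds at C3-C1 and C9-C5, joined through C1-C9. A methyl group stands on C3, while C5 bears a hydrogen and a ring methylene. In the alkyne, C2 bears the aldehyde group and C6 bears the phenyl group. Two bonds form, C3-C2 and C5-C6. In the product, C1-C9 rises to a double bond, C3-C1 drops to a single bond and C9-C5 drops to a single bond. Across the alkyne, C2-C6 drops from a triple to a double bond. The reacting atoms form a ring of six atoms at the transition state. In the product, C3 has four carbon neighbours.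

As drawn, from left to right, this step is a Diels-Alder reaction with an alkyne as the dienophile. Turning an acyl group about its bond to the alkyne carbon can give more than one saddle point, and only one of them is given here, so its barrier is not shown to be the lowest; a check of eight reactions of amide, aldehyde, trifluoromethyl ketone and diester alkynes (b3lyp-d3bj with def2-svp, up to five starts each) found two to four, the two lowest about the same in height on six, close on two.

The forecaster reasoned that the ring would hold the diene in the reactive arrangement, so that no conformational penalty would be paid. It reasoned that the aldehyde group should lower the acceptor orbital of the triple bond and speed the addition. It expected the methyl group to raise the donor orbital of the diene. The quaternary centre forming at C3 was thought to offset part of that electronic gain. For the overall energy, the forecaster argued that two pi bonds would be traded for two sigma bonds. It expected the conjugation of aldehyde and phenyl to remain in the product alkene. The forecaster concluded that the step should be strongly exothermic.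

What follows is electronic energy at ωB97M-V/def2-TZVP on geometries from B3LYP-D3(BJ)/def2-SVP in the gas phase, with each barrier counted from the separated molecules, wherever nothing else is named. The calculation gives a 17.9 kcal/mol barrier above the separated molecules, in electronic energy at ωB97M-V/def2-TZVP//B3LYP-D3(BJ)/def2-SVP in the gas phase. The blind forecast of 21.0 kcal/mol for the barrier in electronic energy above the separated molecules at ωB97M-V/def2-TZVP//B3LYP-D3(BJ)/def2-SVP in the gas phase turned out 3.1 kcal/mol too high.

Zero-point energy is the vibrational energy that a molecule keeps even at its lowest vibrational level. With this term included, the saddle point shows a 19.3 kcal/mol barrier above the separated molecules, in electronic energy with zero-point energy at ωB97M-V/def2-TZVP//B3LYP-D3(BJ)/def2-SVP in the gas phase. At B3LYP-D3(BJ)/def2-SVP in the gas phase, electronic energy with zero-point energy in place of electronic energy raises the barrier, counted from the separated molecules, by 1.4 kcal/mol. Enthalpy comes next, with an 18.6 kcal/mol barrier above the separated molecules, in enthalpy at ωB97M-V/def2-TZVP//B3LYP-D3(BJ)/def2-SVP in the gas phase. At B3LYP-D3(BJ)/def2-SVP in the gas phase, enthalpy in place of electronic energy moves the barrier, counted from the separated molecules, by 0.7 kcal/mol: the two values count as about the same. The step to free energy brings a 33.2 kcal/mol barrier above the separated molecules, in free energy (harmonic, 1 atm) at ωB97M-V/def2-TZVP//B3LYP-D3(BJ)/def2-SVP in the gas phase. At B3LYP-D3(BJ)/def2-SVP in the gas phase, free energy (harmonic, 1 atm) in place of electronic energy raises the barrier, counted from the separated molecules, by 15.3 kcal/mol. The Grimme treatment of low modes gives a 33.9 kcal/mol barrier above the separated molecules, in free energy (low modes after Grimme, 1 atm) at ωB97M-V/def2-TZVP//B3LYP-D3(BJ)/def2-SVP in the gas phase. The other standard state brings a 31.3 kcal/mol barrier above the separated molecules, in free energy (harmonic, 1 M) at ωB97M-V/def2-TZVP//B3LYP-D3(BJ)/def2-SVP in the gas phase, and with the Grimme treatment it brings a 32.0 kcal/mol barrier above the separated molecules, in free energy (low modes after Grimme, 1 M) at ωB97M-V/def2-TZVP//B3LYP-D3(BJ)/def2-SVP in the gas phase.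

From where is the climb counted? All of these values start at the separated molecules. The two partners also form a complex, the minimum at the reactant end of the path. This second zero brings a 23.9 kcal/mol barrier above the complex of the two partners, in electronic energy at ωB97M-V/def2-TZVP//B3LYP-D3(BJ)/def2-SVP in the gas phase. With zero-point energy the figure is a 24.5 kcal/mol barrier above the complex of the two partners, in electronic energy with zero-point energy at ωB97M-V/def2-TZVP//B3LYP-D3(BJ)/def2-SVP in the gas phase, and enthalpy gives a 23.3 kcal/mol barrier above the complex of the two partners, in enthalpy at ωB97M-V/def2-TZVP//B3LYP-D3(BJ)/def2-SVP in the gas phase. Free energy brings a 27.4 kcal/mol barrier above the complex of the two partners, in free energy (harmonic, 1 atm) at ωB97M-V/def2-TZVP//B3LYP-D3(BJ)/def2-SVP in the gas phase, and the Grimme treatment of low modes gives a 26.2 kcal/mol barrier above the complex of the two partners, in free energy (low modes after Grimme, 1 atm) at ωB97M-V/def2-TZVP//B3LYP-D3(BJ)/def2-SVP in the gas phase. Counted from the complex of the two partners the barrier in electronic energy at B3LYP-D3(BJ)/def2-SVP in the gas phase is 8.8 kcal/mol higher than counted from the separated molecules. One caution: in a basis of this size each partner borrows the other's basis functions once the two are close, which lowers the complex and the transition state by a few kcal/mol against the separated molecules (basis-set superposition).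

The last question is where the step leads. The step has a reaction energy of -46.2 kcal/mol between the minima at the two ends of the path, in electronic energy at ωB97M-V/def2-TZVP//B3LYP-D3(BJ)/def2-SVP in the gas phase. It also has a reaction energy of -52.2 kcal/mol between the separate, relaxed molecules of the two sides, in electronic energy at ωB97M-V/def2-TZVP//B3LYP-D3(BJ)/def2-SVP in the gas phase. The geometry level gives a reaction energy of -42.3 kcal/mol between the minima at the two ends of the path, in electronic energy at B3LYP-D3(BJ)/def2-SVP in the gas phase. The blind forecast of -45.0 kcal/mol for the reaction energy in electronic energy between the separate, relaxed molecules of the two sides at ωB97M-V/def2-TZVP//B3LYP-D3(BJ)/def2-SVP in the gas phase turned out 7.2 kcal/mol too high.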